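In `CC(=O)[C:8]([CH:5]=[CH2:6])=[CH2:9].N#Cc1cccc([CH:2]=[O:3])c1>>CC(=O)[C:8]1=[CH:5][CH2:6][C@H:2](c2cccc(C#N)c2)[O:3][CH2:9]1`, the acetyl group sits on C8, which also carries the methylene end C9 and the vinyl arm ending in C6. On the other side, the aldehyde carbon C2, double-bonded to O3, carries a benzene ring with a cyano group meta to it. Two bonds form, C6-C2 and C9-O3. C5-C8 rises to a double bond, while C6-C5, C8-C9 and C2-O3 each drop to a single bond. The step drawn here, read from left to right, is a hetero-Diels-Alder reaction of a diene with a heterodienophile. The transition state is endo, and its reacting atoms form a ring of six.

From the structures one would expect the cyano group to pull electron density from the aldehyde and sharpen its electrophilicity. The forecaster expected the absence of a Lewis acid on the carbonyl to weigh on the barrier. The forecaster reasoned that two pi bonds would be traded for two sigma bonds, one of them a strong carbon-oxygen single bond. The enone conjugation of the acetyl group should survive in the product, and the reaction should run clearly downhill. The forecaster expected less gain than in an all-carbon counterpart because a strong carbonyl double bond would be sacrificed.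

Now the height of the barrier. For all that comes next, the level is ωB97M-V/def2-TZVP//B3LYP-D3(BJ)/def2-SVP in the gas phase, the energies are given in electronic energy and a barrier is counted from the separated molecules, unless something else is named. The calculation gives an 18.4 kcal/mol barrier at ωB97M-V/def2-TZVP//B3LYP-D3(BJ)/def2-SVP in the gas phase, in electronic energy, above the separated molecules. The blind forecast of 27.0 kcal/mol for the barrier in electronic energy above the separated molecules at ωB97M-V/def2-TZVP//B3LYP-D3(BJ)/def2-SVP in the gas phase came out 8.6 kcal/mol too high.

The kinds of energy can be taken in turn. Adding the vibrational ground state brings a 20.1 kcal/mol barrier at ωB97M-V/def2-TZVP//B3LYP-D3(BJ)/def2-SVP in the gas phase, in electronic energy with zero-point energy, above the separated molecules. Next comes a 19.3 kcal/mol barrier at ωB97M-V/def2-TZVP//B3LYP-D3(BJ)/def2-SVP in the gas phase, in enthalpy, above the separated molecules. The free energy of activation is the difference in free energy between the saddle point and the state from which the count starts. For this quantity the computed value is a 33.9 kcal/mol barrier at ωB97M-V/def2-TZVP//B3LYP-D3(BJ)/def2-SVP in the gas phase, in free energy (harmonic, 1 atm), above the separated molecules. The Grimme treatment of the low modes yields a 34.8 kcal/mol barrier at ωB97M-V/def2-TZVP//B3LYP-D3(BJ)/def2-SVP in the gas phase, in free energy (low modes after Grimme, 1 atm), above the separated molecules. A change of standard state then yields a 32.0 kcal/mol barrier at ωB97M-V/def2-TZVP//B3LYP-D3(BJ)/def2-SVP in the gas phase, in free energy (harmonic, 1 M), above the separated molecules. With both changes in place, the step has a 32.9 kcal/mol barrier at ωB97M-V/def2-TZVP//B3LYP-D3(BJ)/def2-SVP in the gas phase, in free energy (low modes after Grimme, 1 M), above the separated molecules.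

The starting point of the count is a separate choice. The two partners also form a complex, the minimum at the reactant end of the path. Counted from the complex of the two partners the barrier in electronic energy at B3LYP-D3(BJ)/def2-SVP in the gas phase is 10.7 kcal/mol higher than counted from the separated molecules. The depth of the complex is no sharp number here: in a double-zeta basis close partners borrow each other's basis functions, and that lowers both the complex and the transition state by a few kcal/mol against the separated molecules. From this second zero the step has a 27.4 kcal/mol barrier at ωB97M-V/def2-TZVP//B3LYP-D3(BJ)/def2-SVP in the gas phase, in electronic energy, above the complex of the two partners. The counterpart on the free-energy scale is a 30.4 kcal/mol barrier at ωB97M-V/def2-TZVP//B3LYP-D3(BJ)/def2-SVP in the gas phase, in free energy (harmonic, 1 M), above the complex of the two partners.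

The step leads to the ring product. The path closes with a -18.4 kcal/mol reaction energy at ωB97M-V/def2-TZVP//B3LYP-D3(BJ)/def2-SVP in the gas phase, in electronic energy, between the minima at the two ends of the path. The geometry calculation has a -15.4 kcal/mol reaction energy at B3LYP-D3(BJ)/def2-SVP in the gas phase, in electronic energy, between the minima at the two ends of the path. The step also carries a -30.6 kcal/mol reaction energy at ωB97M-V/def2-TZVP//B3LYP-D3(BJ)/def2-SVP in the gas phase, in electronic energy, between the separate, relaxed molecules of the two sides. The blind forecast of -18.0 kcal/mol for the reaction energy in electronic energy between the separate, relaxed molecules of the two sides at ωB97M-V/def2-TZVP//B3LYP-D3(BJ)/def2-SVP in the gas phase came out 12.6 kcal/mol too high.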